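Exam question: in the reaction `N#C[C:8]1(C#N)[CH2:1][N:2]1c1ccc(-c2ccco2)cc1>>N#C[C-:8](C#N)[N+:2](c1ccc(-c2ccco2)cc1)=[CH2:1]`, which bonds change at the three ring atoms, and how high is the barrier to that change?

Answer: C8 carries two cyano groups and bears no hydrogen. C1 is a methylene carbon with two hydrogens. N2 carries an aryl group, a benzene ring with a furan ring at the position para to the nitrogen. N2 bears no hydrogen either, and the aryl group is joined to it through one ring carbon. The three atoms C8, C1 and N2 form a three-membered ring, an aziridine, with every ring bond drawn single. That ring holds three bonds, and the right-hand side of the reaction shows which of them is gone. On that side C8 and C1 have no bond between them: C8-C1 breaks. The nitrogen stays bonded to both carbons, and the chain now runs C1, N2, C8, with N2 in the middle. N2-C1 rises to a double bond, while the bond from the nitrogen to C8 stays drawn single. One bond breaks, no bond forms, and one bond gains double-bond character. The product carries a formal positive charge on N2 and a formal negative charge on C8, and the net charge stays zero. It is an azomethine ylide. The two cyano groups remain on C8, the two hydrogens remain on C1, and the aryl group remains on N2. The furan ring and the benzene ring keep their drawn bonds on both sides.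

Energies are electronic, at B3LYP-D3(BJ)/def2-SVP; the barrier is counted from the minimum at the reactant end of the path; each number in a solvent rests on single points at the gas-phase geometries and is set against the gas phase; 0.5 kcal/mol or less counts as about the same. For this ring opening, the calculation finds a barrier of 24.0 kcal/mol in the gas phase. Acetonitrile lowers the barrier by 1.9 kcal/mol in the conductor-like model and lowers it by 1.7 kcal/mol in SMD. Toluene lowers the barrier by 0.9 kcal/mol in the conductor-like model and lowers it by 1.2 kcal/mol in SMD. Of the two solvents in the conductor-like model, acetonitrile gives the lower barrier, by 1.0 kcal/mol. By charge is meant the IAO charge. The labelled atoms are C8, the carbon with the two cyano groups, C1, the methylene carbon, and N2, the nitrogen with the aryl group; at them C8-C1 breaks and N2-C1 rises to a double bond. Signs aside, the labelled atoms bear 0.14 e less charge at the transition state than at the reactant end of the path. In every 100 steps computed alike whose labelled atoms bear over 0.10 e less charge, signs aside, at the transition state, acetonitrile in the conductor-like model lowers the barrier in 31, raises it in 34 and leaves it about the same in 35: this step belongs to the 31 with the lower barrier; in SMD acetonitrile lowers this step's barrier. On the same geometries the more reliable ωB97M-V/def2-TZVP gives this step a gas-phase barrier of 32.1 kcal/mol.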